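Every bond stays in place on both sides of this step, and the thiophene ring, the fused ring with its tert-butyl group, the carboxylic acid and the tetrahydrofuran ring all keep their partners. You asked what this turn costs, and here is the molecule: `OC(c1[c:8]([NH:5][C:6]([C@@H:1]2CCCO2)=[O:2])[s:4]c2C[C@@H](CCc21)C(C)(C)C)=[O:7]`. The moving part is C6-N5, which joins the carbonyl carbon C6, carrying O2 and the tetrahydrofuran carbon C1, to the nitrogen N5, carrying H5 and the thiophene carbon C8. The motion is a turn around the bond from carbon to nitrogen of an N-aryl amide. Watch also O7, the carbonyl oxygen of the acid on the thiophene ring. Both geometries and energies were obtained with the neural network potential OrbMol v2.

A forecaster was given the kind of step, the drawing and a short note on the start, and no number. The forecaster read the start as the less favoured cis amide, with the thiophene ring pressed toward the branched carbon C1, and took the end as the ordinary trans amide, clearly lower in energy. The end form, it reasoned, relieved that clash and let the whole acylamino unit lie flat on the thiophene, with O2 in a favourable contact against S4 and H5 holding its strong hydrogen bond to O7, whereas the start could keep that bond only with some twisting. For the barrier it began from the cost of breaking the amide resonance in a gas-phase secondary amide, then took some off, as the lone pair on N5 was also drawn into the thiophene and toward the acid, which weakened its donation to C6. At the saddle point, it judged, N5 could stay conjugated with the ring and keep its bond to O7, which helped further, and the higher cis start trimmed the climb again. It also pictured C6-N5 losing its partial double bond as N5 pyramidalised somewhat, which lengthened the axis.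

Gas-phase electronic energy is meant, counted from the starting minimum. The computation returns a 9.4 kcal/mol barrier. The path started from one initial conformer. The guess of 13.0 kcal/mol for the barrier came out 3.6 kcal/mol too high. Counted from the start, the final form is 10.1 kcal/mol lower, which leaves a return barrier of 19.5 kcal/mol. For the end minus the start the forecast stood at -6.0 kcal/mol, 4.1 kcal/mol too high. OrbMol v2 aims to copy ωB97M-V/def2-TZVPD.

Now follow the atoms around the axis. H5 and C8 trade places: H5 is on the side of O2 before the turn, C8 after the turn. The dihedral angle O2-C6-N5-H5 is about 5° before the turn, 44° at the transition state and about 180° after the turn. At the saddle point the torsion O2-C6-N5-C8 comes to -108°; it is about 170° before the turn and about 0° after the turn. C6-N5 is 1.38 Å before the turn, 1.43 Å in the transition state and 1.37 Å after the turn. For the axis at the transition state the guess, 1.43 Å, equals what was computed. Before the turn the angle sum at N5 is 359°, at the saddle point about 355°, after the turn 360°. C6-O2 passes from 1.21 Å through 1.20 Å at the saddle point to 1.21 Å, and at the saddle point C6-C1 measures 1.54 Å; it is 1.53 Å before the turn and 1.53 Å after the turn. Now look out toward the acid. H5···O7 passes from 3.4 Å before the turn to 2.0 Å in the transition state and to 1.9 Å after the turn. Before the turn the departure from flat about C8-N5 is about 70°, at the transition state about 5°, after the turn about 0°, and the group joined through C8-N5 turns as well. Only one of the two ways over the top was computed.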